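Exam question: for the step `[n:6]1[nH]c(cc(c1)-c1ccc(OC2CCN(CC2)C2CCC2)nc1)=O.[CH3:4][Cl:9]>>c1(OC2CCN(C3CCC3)CC2)ncc(-c2c[n+:6]([CH3:4])[nH]c(=O)c2)cc1.[Cl-:9]`, how long are the two reacting bonds at the saddle point, and how high is the barrier?

N6 is a nitrogen of a six-membered ring and carries no hydrogen. It is bonded on one side to a ring carbon bearing one hydrogen, and on the other to the ring nitrogen bearing a hydrogen. That second nitrogen is bonded to the carbonyl carbon of the ring. A pyridine ring stands on the ring carbon next to the one bonded to N6. In the other reactant, C4 is a methyl carbon bonded to Cl9. N6-C4 forms and C4-Cl9 breaks. The two neutral reactants give a ring cation with the methyl group on N6, together with chloride. What happens here is a halide displacement at carbon by the ring nitrogen of a pyridine-type heteroarene.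

From the structures, the forecaster reasoned that turning two neutral partners into a cation and an anion would be costly. It judged N6 a poor nucleophile because the neighbouring nitrogen and the carbonyl group on the ring would make its lone pair less available than that of a plain pyridine. A high barrier should result from both. The transition state should lie late, with chloride pushed well away before the new bond gives much return. N6-C4 should be substantially formed yet longer than in the product, and C4-Cl9 should be stretched well beyond its normal length.

At the transition state, the computation yields an N6-C4 distance of 1.79 Å and C4-Cl9 at 2.43 Å in the transition structure. For scale, the two outer pictures give C4-Cl9 at 1.78 Å at the start of the path and N6-C4 measuring 1.50 Å at the path's product end. On the forming bond, the blind forecast of 1.90 Å for N6-C4 at the transition state lay 0.11 Å too long. The guess of 2.40 Å for C4-Cl9 ended up 0.03 Å too short.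

The charges and the Wiberg bond orders were computed with GFN2-xTB. The two reacting bonds carry a bond order of 0.54 for N6-C4 at the saddle and a bond order of 0.36 for C4-Cl9. Which partner gives electrons? The substrate has given up charge at the transition state, and the chloromethane has taken up charge at the saddle point.

How large is the barrier? Behind geometries and energies stands a neural network potential, OrbMol v2. On the energy scale, values are gas-phase electronic energy, measured from the complex of both partners, unless noted. The climb comes out as a barrier of 42.6 kcal/mol. The blind guess of 33.0 kcal/mol for the barrier lay 9.6 kcal/mol too low. The barrier belongs to one initial conformer. The potential aims to copy ωB97M-V with def2-TZVPD.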